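Question: for the rearrangement `CO[C:7]([O:2][CH2:1][C:5](OC(F)(F)F)=[CH2:4])=[CH2:8]>>CO[C:7](=[O:2])[CH2:8][CH2:4][C:5](OC(F)(F)F)=[CH2:1]`, what does the barrier amount to in each kind of energy in which one saddle point can be quoted?

Answer. Start from the structures as drawn. In `[CH2:4]=[C:5]([CH2:1][O:2][C:7](=[CH2:8])OC)OC(F)(F)F` the oxygen O2 links two alkene units. On one side it is bonded to C7, which also carries a methoxy group and is doubly bonded to the methylene end C8. On the other side it is bonded to the methylene C1, whose neighbour C5 bears a trifluoromethoxy group and is doubly bonded to the methylene end C4. Reading on to `[CH2:1]=[C:5]([CH2:4][CH2:8][C:7](=[O:2])OC)OC(F)(F)F`, C8-C4 forms and O2-C1 breaks. C7-O2 rises to a double bond and becomes the carbonyl of a methyl ester, and C1-C5 rises to a double bond. C8-C7 drops to a single bond, and C5-C4 drops to a single bond. The trifluoromethoxy group stays on C5 throughout. At the transition state the reacting atoms form a ring of six atoms in a chair shape.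

How high does this saddle point lie, and how does the answer depend on the kind of energy that is quoted? A convention comes before any value: what follows is electronic energy at ωB97M-V/def2-TZVP on geometries from B3LYP-D3(BJ)/def2-SVP in the gas phase wherever nothing else is named, with each barrier counted from the reactant at its lowest located minimum. For the bare climb the calculation finds a barrier of 26.0 kcal/mol in electronic energy above the reactant at its lowest located minimum at ωB97M-V/def2-TZVP//B3LYP-D3(BJ)/def2-SVP in the gas phase.

What does zero-point energy do to it? With that term included, the result is a barrier of 24.4 kcal/mol in electronic energy with zero-point energy above the reactant at its lowest located minimum at ωB97M-V/def2-TZVP//B3LYP-D3(BJ)/def2-SVP in the gas phase. The thermal terms come next, and the computed value is a barrier of 24.2 kcal/mol in enthalpy above the reactant at its lowest located minimum at ωB97M-V/def2-TZVP//B3LYP-D3(BJ)/def2-SVP in the gas phase.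

The free energy of activation is the difference in free energy between the transition state and the reference minimum, and it is the quantity that enters the rate expression of transition state theory. In the harmonic treatment the saddle point stands at a barrier of 24.6 kcal/mol in free energy (harmonic, 1 atm) above the reactant at its lowest located minimum at ωB97M-V/def2-TZVP//B3LYP-D3(BJ)/def2-SVP in the gas phase. As a shift, going from electronic energy to free energy (harmonic, 1 atm) at B3LYP-D3(BJ)/def2-SVP in the gas phase lowers the barrier, counted from the reactant at its lowest located minimum, by 1.3 kcal/mol.

Which value appears at the other standard state? The step has one reactant and one product, and the calculation returns a barrier of 24.6 kcal/mol in free energy (harmonic, 1 M) above the reactant at its lowest located minimum at ωB97M-V/def2-TZVP//B3LYP-D3(BJ)/def2-SVP in the gas phase.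

What remains is the handling of the low vibrational modes. With that treatment changed, the chair saddle point has a barrier of 24.4 kcal/mol in free energy (low modes after Grimme, 1 atm) above the reactant at its lowest located minimum at ωB97M-V/def2-TZVP//B3LYP-D3(BJ)/def2-SVP in the gas phase.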